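The question: for the step `O[CH3:9].C[C:5](N)=[O:7]>>C[C@@:5](N)([OH:7])[CH2:9]O`, which bonds change between which atoms, and how does its barrier stand among the steps of its class? On C9 of methanol sit a hydroxyl group and three hydrogens, one of them named H9; on C5 of acetamide sit a methyl group, an amino group and the doubly bonded oxygen O7. By its class are meant the steps of two public data sets, computed anew, that share its pattern of bonds formed, broken and changed in order between the same elements.

C5 is the carbonyl carbon of the amide group and O7 its carbonyl oxygen. C9 is a saturated carbon, and its neighbouring hydroxyl group keeps its own hydrogen as drawn. The hydrogen that changes partners is H9, which methanol gives up from carbon and which ends on O7. Two bonds form, C9-C5 between the two reactants and H9-O7. C9-H9 breaks. C5-O7 drops to a single bond. All four changes belong to the same step, and the drawing has a single product with no intermediate between it and the reactants. Two molecules enter and one leaves, as an addition of C9 and H9 across the carbonyl group of acetamide. At the saddle point C5, O7, H9 and C9 form a ring of four atoms, linked around as C9 to C5, C5 to O7, O7 to H9 and H9 back to C9. In the product C5 is a saturated carbon with four different groups: its methyl and amino groups, the new hydroxyl group of O7 and the new hydroxymethyl group of C9. The structure is drawn with a defined configuration at C5.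

Counted from the separated molecules: electronic energies, gas phase, geometries from B3LYP-D3(BJ)/def2-SVP throughout. Between B3LYP/def2-SVP and B3LYP-D3(BJ)/def2-SVP this step's barrier moves by -4.7 kcal/mol: from 78.5 kcal/mol to 73.8 kcal/mol. Its class, 89 steps computed alike, has a median of -4.8 kcal/mol for that change, with eight of ten from -6.6 kcal/mol to -3.8 kcal/mol: this step lies inside that span. A next step of this class computed alike: its barrier at B3LYP/def2-SVP plus the class's median, give or take 1.8 kcal/mol, is what to expect at B3LYP-D3(BJ)/def2-SVP: it held in eight of ten or more of these steps. This step's own sum, 73.7 kcal/mol, misses its barrier at B3LYP-D3(BJ)/def2-SVP by 0.1 kcal/mol: within the allowance; with nothing added the two barriers lie 4.7 kcal/mol apart; this step is one of the 89 steps counted.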